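The question set: follow the step `C[C:8]1=[N+:3]([O-:9])CCC1.C[C:7](C(F)(F)F)=[CH2:1]>>C[C@:8]12CCC[N:3]1[O:9][C@@:7](C)(C(F)(F)F)[CH2:1]2` from its two reactants to its product, and state where the transition state lies and how high the barrier is.

In `C[C:8]1=[N+:3]([O-:9])CCC1`, C8 carries a methyl group and belongs to a ring of five atoms, which N3 shares and three methylene groups complete. C8 is joined to N3 by a double bond. N3 bears the formal positive charge, and O9, the oxygen on N3, bears the formal negative charge. In `[CH2:1]=[C:7](C)C(F)(F)F`, C7 carries a methyl group and a trifluoromethyl group, and its double bond runs to C1, a methylene end. The step drawn here, read from left to right, is a 1,3-dipolar cycloaddition of a nitrone to an alkene.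

The drawn structures name the changes. Two bonds form: C8-C1 joins the ring carbon to the methylene end, and O9-C7 joins the oxygen to the carbon with the two substituents. C8-N3 drops to a single bond, and C1-C7 drops to a single bond. In the product `C[C@:8]12CCC[N:3]1[O:9][C@@:7](C)(C(F)(F)F)[CH2:1]2`, N3 and O9 carry no formal charge. C8 there bears its methyl group, N3, C1 and a ring methylene, and C7 bears its two substituents, O9 and C1. A new ring of five atoms runs through C8, N3, O9, C7 and C1, and it shares C8-N3 with the old ring.

The transition state of this path is the exo one, and its reacting atoms form a ring of five atoms. Endo and exo go by the alkene's methyl group here, and not by its trifluoromethyl group. The path runs in one stage. The setting, unless another is named: electronic energy, B3LYP-D3(BJ)/def2-SVP, the gas phase, with a barrier measured from the complex of the two partners. Charges are IAO charges and bond orders are Wiberg bond orders in the IAO basis.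

C8 with C1 and O9 with C7 are the atoms to look at on the climb: once 49% of the stretch of the path in which the bonds change lies behind, the electronic energy at B3LYP-D3(BJ)/def2-SVP in the gas phase has come to 15.3 kcal/mol above the complex of the two partners; C8-C1 measures 2.15 Å (bond order 0.39), O9-C7 measures 2.13 Å (0.30). Where does the transition state lie? The transition state lies at 52% of the stretch of the path in which the bonds change. How high is the barrier there? The climb comes out as a 15.4 kcal/mol barrier at B3LYP-D3(BJ)/def2-SVP in the gas phase, in electronic energy, above the complex of the two partners. Beside it stands an 18.2 kcal/mol barrier at ωB97M-V/def2-TZVP//B3LYP-D3(BJ)/def2-SVP in the gas phase, in electronic energy, above the complex of the two partners. How far have the two forming bonds come at that point? Early or late is judged here by the bond orders: on average the two forming bonds have come 41% of their way at the transition state (early under 40%, late over 60%), which makes it central; the place on the way, in per cent of the stretch, is a second measure.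

Now C8-C1 and O9-C7 once more: once 98% of the stretch of the path in which the bonds change lies behind, the electronic energy at B3LYP-D3(BJ)/def2-SVP in the gas phase has come to 8.7 kcal/mol below the complex of the two partners; C8-C1 measures 1.60 Å (bond order 0.93), O9-C7 measures 1.57 Å (0.84). The path goes on beyond the point at 98% of that stretch: the energy there is still 8.2 kcal/mol above the minimum at the product end of the path. The step has a reaction energy of -16.9 kcal/mol at B3LYP-D3(BJ)/def2-SVP in the gas phase, in electronic energy, between the minima at the two ends of the path.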